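I start with what all four paths share. The diene is `C/[CH:7]=[CH:3]\[CH:1]=[CH2:9]`, the alkene is `C/[CH:5]=[CH:2]/[N+](=O)[O-]`. In every path two new carbon-carbon bonds form and the reacting atoms make a ring of six at the transition state. C9-C1 and C3-C7 each drop to a single bond. C1-C3 rises to a double bond. The alkene's own double bond drops to a single bond. The product is always a cyclohexene with two methyl groups and a nitro group.

Now the fork. C2 bears the nitro group, C5 a methyl group. C7 is the methyl-bearing end of the diene, C9 the methylene end. In the ortho paths C9-C5 forms and C7-C2 forms. In the meta paths C9-C2 forms and C7-C5 forms. Each pairing comes in an exo and an endo version. That makes four paths: exo ortho, endo ortho, exo meta, endo meta. The exo ortho reaction in full is `C/[CH:7]=[CH:3]\[CH:1]=[CH2:9].C/[CH:5]=[CH:2]/[N+](=O)[O-]>>C[C@H:7]1[CH:3]=[CH:1][CH2:9][C@H:5](C)[C@H:2]1[N+](=O)[O-]`.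

My questions. How far have the new bonds come at each saddle point? How high is each barrier? How wide is the spread?

Bonds come before energies. One convention: bond orders are Wiberg bond orders in the IAO basis, at B3LYP-D3(BJ)/def2-SVP. On where the saddle points lie, the transition state is early in all four paths.

I take exo ortho. C9-C5 stands at 50% of its change in bond order at the transition state of the exo ortho path, and C7-C2 stands at 23% of its change in bond order. Here C9-C5 is further along than C7-C2 at the transition state of the exo ortho path. The computed structure has a synchronicity of 0.64 at the transition state of the exo ortho path.

Next, endo ortho. C9-C5 stands at 42% of its change in bond order at the transition state of the endo ortho path, and C7-C2 stands at 27% of its change in bond order. I note a synchronicity of 0.78 at the transition state of the endo ortho path.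

Then exo meta. C9-C2 stands at 31% of its change in bond order at the transition state of the exo meta path, and C7-C5 stands at 40% of its change in bond order. This saddle point shows a synchronicity of 0.88 at the transition state of the exo meta path.

Finally endo meta. C9-C2 stands at 30% of its change in bond order at the transition state of the endo meta path, and C7-C5 stands at 42% of its change in bond order. It comes with a synchronicity of 0.83 at the transition state of the endo meta path.

Now I need energies. The convention: the level is ωB97M-V/def2-TZVP//B3LYP-D3(BJ)/def2-SVP in the gas phase and the energies are given in electronic energy, unless something else is named; a barrier is counted from the separated molecules.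

Exo ortho has a barrier on the exo ortho path of 22.4 kcal/mol in electronic energy above the separated molecules at ωB97M-V/def2-TZVP//B3LYP-D3(BJ)/def2-SVP in the gas phase. Endo ortho has a barrier on the endo ortho path of 22.9 kcal/mol in electronic energy above the separated molecules at ωB97M-V/def2-TZVP//B3LYP-D3(BJ)/def2-SVP in the gas phase. Exo meta shows a barrier on the exo meta path of 23.7 kcal/mol in electronic energy above the separated molecules at ωB97M-V/def2-TZVP//B3LYP-D3(BJ)/def2-SVP in the gas phase. Endo meta comes to a barrier on the endo meta path of 24.1 kcal/mol in electronic energy above the separated molecules at ωB97M-V/def2-TZVP//B3LYP-D3(BJ)/def2-SVP in the gas phase.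

How wide is the spread? The four values span a range of 1.7 kcal/mol between the lowest and the highest value of the barrier in electronic energy above the separated molecules at ωB97M-V/def2-TZVP//B3LYP-D3(BJ)/def2-SVP in the gas phase in the series.

I set the paths side by side, pair by pair. The barrier in electronic energy above the separated molecules at ωB97M-V/def2-TZVP//B3LYP-D3(BJ)/def2-SVP in the gas phase on the exo ortho path, 22.4 kcal/mol, is lower than that on the endo meta path, 24.1 kcal/mol. The barrier in electronic energy above the separated molecules at ωB97M-V/def2-TZVP//B3LYP-D3(BJ)/def2-SVP in the gas phase on the exo meta path, 23.7 kcal/mol, and that on the endo meta path, 24.1 kcal/mol, are about the same. The barrier in electronic energy above the separated molecules at ωB97M-V/def2-TZVP//B3LYP-D3(BJ)/def2-SVP in the gas phase on the endo ortho path, 22.9 kcal/mol, and that on the exo meta path, 23.7 kcal/mol, are about the same.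

What about the product side? The calculation places them in rising order of the reaction energy in electronic energy between the separate, relaxed molecules of the two sides at ωB97M-V/def2-TZVP//B3LYP-D3(BJ)/def2-SVP in the gas phase: the endo ortho path, -49.6 kcal/mol; the exo meta path, -48.3 kcal/mol, and the endo meta path, -47.7 kcal/mol, and the exo ortho path, -47.7 kcal/mol, about the same.

That leaves the two ortho paths. The barrier in electronic energy above the separated molecules at ωB97M-V/def2-TZVP//B3LYP-D3(BJ)/def2-SVP in the gas phase of the exo ortho path and that of the endo ortho path lie 0.5 kcal/mol apart, which counts as about the same. The verdict: the exo ortho path and the endo ortho path lie too close to name a winner.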